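Same two starting materials, two ways to join them. One is `N#CC[C:1](CC#N)=[S+:7][O-:4]`: C1 carries two cyanomethyl groups and a double bond to S7, and S7 carries O4, drawn with a positive charge on sulfur and a negative charge on oxygen. The other is the terminal alkyne `FC(F)(F)[C:5]#[CH:2]`, where C5 bears the trifluoromethyl group and C2 bears the hydrogen. C1 and O4 are the two ends that have to reach the alkyne. Once both have done that, a five-membered ring closes from C1, S7, O4, C2 and C5. Two bonds form on either path, and the fork lies in which alkyne carbon goes to which end.

On the substituted carbon at carbon path, C1-C5 forms and O4-C2 forms: `N#CC[C:1](CC#N)=[S+:7][O-:4].FC(F)(F)[C:5]#[CH:2]>>N#CC[C:1]1(CC#N)[S:7][O:4][CH:2]=[C:5]1C(F)(F)F`. The ring in `N#CC[C:1]1(CC#N)[S:7][O:4][CH:2]=[C:5]1C(F)(F)F` has C5, with its trifluoromethyl group, joined to C1, and C2, with its hydrogen, joined to O4. On the substituted carbon at oxygen path the pairing is swapped, and C1-C2 forms and O4-C5 forms: `N#CC[C:1](CC#N)=[S+:7][O-:4].FC(F)(F)[C:5]#[CH:2]>>N#CC[C:1]1(CC#N)[S:7][O:4][C:5](C(F)(F)F)=[CH:2]1`. The ring in `N#CC[C:1]1(CC#N)[CH:2]=[C:5](C(F)(F)F)[O:4][S:7]1` has C5 and its trifluoromethyl group joined to O4, and C2 joined to C1.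

Much is shared. C1-S7 drops to a single bond, the carbon-carbon triple bond becomes a double bond, and the formal charges on S7 and O4 are gone from the drawn ring. Sulfur stays between C1 and O4, and both cyanomethyl groups stay on C1, now a ring carbon with four single bonds.

That leaves a few open questions. How long are the new bonds at each transition state, and do they come on evenly? Which pairing comes with the smaller barrier, and by how much?

Take the substituted carbon at carbon path. The reacting atoms of its transition state form a ring of five atoms, and the optimised structure has 2.35 Å for C1-C5 and 2.05 Å for O4-C2 at the transition state of the substituted carbon at carbon path. To put a figure on progress, bond orders are Wiberg bond orders in the IAO basis, at B3LYP-D3(BJ)/def2-SVP. Here the two forming bonds have made 29% of their change in bond order on average at the transition state of the substituted carbon at carbon path. The same structure has a synchronicity of 0.98 at the transition state of the substituted carbon at carbon path. Which of the two new bonds has come further? At the transition state of the substituted carbon at carbon path, O4-C2 and C1-C5 are about equally far along.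

Now the swapped pairing, again with a ring of five reacting atoms. Its optimised structure shows 2.25 Å for C1-C2 and 2.13 Å for O4-C5 at the transition state of the substituted carbon at oxygen path. Here the two forming bonds have made 30% of their change in bond order on average. The calculation assigns this structure a synchronicity of 0.89 at the transition state of the substituted carbon at oxygen path.

Next come the heights of the two saddle points. Barriers are counted from the separated molecules; unless something else is named they are given in electronic energy, in the gas phase, at ωB97M-V/def2-TZVP//B3LYP-D3(BJ)/def2-SVP. On that footing, going from the substituted carbon at carbon path to the substituted carbon at oxygen path raises the barrier in electronic energy above the separated molecules at ωB97M-V/def2-TZVP//B3LYP-D3(BJ)/def2-SVP in the gas phase by 1.2 kcal/mol, from 19.2 kcal/mol to 20.4 kcal/mol. Set side by side, the substituted carbon at carbon path is favoured over the substituted carbon at oxygen path, of the paths computed.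

What separates the two transition states? Start with how evenly the two new bonds come on. The synchronicity at the transition state of the substituted carbon at carbon path, 0.98, is larger than that at the transition state of the substituted carbon at oxygen path, 0.89. How much bonding has been done overall by that point? The mean share of their change in bond order that the two forming bonds have made at the transition state of the substituted carbon at carbon path, 29%, and that at the transition state of the substituted carbon at oxygen path, 30%, are about the same. And where do these structures lie on the way from the starting materials to the ring? The transition state is early in both paths.

Then the products. The two rings hold the same atoms and differ in the place of the trifluoromethyl group, on the carbon joined to C1 or on the carbon joined to O4. How do they compare in energy? The reaction energy in electronic energy between the separate, relaxed molecules of the two sides at ωB97M-V/def2-TZVP//B3LYP-D3(BJ)/def2-SVP in the gas phase on the substituted carbon at carbon path, -59.6 kcal/mol, is lower than that on the substituted carbon at oxygen path, -57.0 kcal/mol.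

One more pair of barriers remains to be read, from the method that built the optimised structures: the barrier in electronic energy above the separated molecules at B3LYP-D3(BJ)/def2-SVP in the gas phase on the substituted carbon at oxygen path, 10.7 kcal/mol, is higher than that on the substituted carbon at carbon path, 7.9 kcal/mol.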